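In `c1cc(Cl)ccc1N1CC[N:1](C1)CN1CN(c2ccc(Cl)cc2)CC1.[CH2:9](C(=O)NC)[Cl:8]>>CNC(=O)[CH2:9][N@+:1]1(CN2CCN(c3ccc(Cl)cc3)C2)CCN(c2ccc(Cl)cc2)C1.[Cl-:8]`, the bond N1-C9 has to be made and the bond C9-Cl8 has to be broken.

As drawn, the step is a displacement of halide from an alkyl halide by a tertiary amine.

Look at the substrate. It is two five-membered rings, each with two nitrogens, joined by one methylene bridge. As drawn, the two halves are identical. One nitrogen in each ring carries a chlorophenyl group, and the other carries the bridge. N1 is a bridge-bearing nitrogen, so it has three carbons on it: two in its ring and the bridge methylene. On the other partner, C9 is a methylene that carries Cl8 and the carbonyl carbon of the methyl amide group. In the product, N1 has four carbons on it and a formal positive charge, and the chlorine is a chloride ion.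

The drawing leaves several things open. How far apart are N1 and C9 at the saddle point? How much of C9-Cl8 remains there? Which partner gives electrons to the other? What is the barrier?

Take the distances. For the bond that goes, the optimised structures give C9-Cl8 of length 1.79 Å at the reactant end of the path and a C9-Cl8 distance of 2.37 Å at the transition state. For the bond that comes, they give N1-C9 of length 1.98 Å in the transition structure and an N1-C9 distance of 1.51 Å at the path's end.

Now the bonding, with one note on the numbers: Wiberg bond orders and charges were taken from GFN2-xTB. The computation yields N1-C9 with a bond order of 0.40 in the transition structure and C9-Cl8 with a bond order of 0.47.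

As for the electrons, the substrate has given up charge at the saddle point, and the chloroacetamide has taken up charge at the saddle point.

That leaves the height.

The origin of energies and structures is a neural network potential, OrbMol v2.

Gas-phase electronic energy is meant, counted from the complex of both partners, if nothing else is said.

For this step the calculation comes to a barrier of 32.8 kcal/mol. A single starting conformer stands behind the barrier. The potential imitates ωB97M-V/def2-TZVPD.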